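A: In `C=C/[CH:9]=[CH:4]\[CH:6]=[CH:3]/[CH2:1]C1OCCO1>>C=C[CH2:9]/[CH:4]=[CH:6]\[CH:3]=[CH:1]\C1OCCO1`, H1-C9 forms and H1-C1 breaks.

B: What happens to the carbon chain between those two atoms?

A: Read it along C1, C3, C6, C4, C9. As drawn, C1-C3 rises to a double bond and C6-C4 rises to a double bond. C3-C6 drops to a single bond, and C4-C9 drops to a single bond. C1 carries the five-membered ring with its two oxygens, and C9 carries the vinyl group.

B: What do you call the step?

A: The step drawn here, read from left to right, is a [1,5]-sigmatropic hydrogen shift.

B: Where do the structures come from?

A: The saddle point and the minima on both sides were optimised at B3LYP-D3(BJ)/def2-SVP, in the gas phase. Every other level here is a single point on those geometries.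

B: Then two questions are open. How high is the saddle point above the reactant, and how far does that number differ from level to level?

A: Energies are given in electronic energy at B3LYP-D3(BJ)/def2-SVP in the gas phase and a barrier is counted from the reactant at its lowest located minimum, unless something else is named. For the passage of H1 from C1 to C9, the calculation gives a barrier that comes to 41.4 kcal/mol in electronic energy above the reactant at its lowest located minimum at B3LYP-D3(BJ)/def2-SVP in the gas phase. Between the two ends of the step lies a 7.7 kcal/mol reaction energy in electronic energy between the reactant and the product, each at its lowest located minimum at B3LYP-D3(BJ)/def2-SVP in the gas phase.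

B: Take the dispersion term off. What does B3LYP/def2-SVP give?

A: That single point carries a barrier that comes to 43.5 kcal/mol in electronic energy above the reactant at its lowest located minimum at B3LYP/def2-SVP//B3LYP-D3(BJ)/def2-SVP in the gas phase. For the two ends it has a 6.2 kcal/mol reaction energy in electronic energy between the reactant and the product, each at its lowest located minimum at B3LYP/def2-SVP//B3LYP-D3(BJ)/def2-SVP in the gas phase. At B3LYP-D3(BJ)/def2-SVP, in electronic energy, the D3(BJ) dispersion term lowers the barrier, counted from the reactant at its lowest located minimum, by 2.1 kcal/mol.

B: What comes out with another functional on the same basis set, ωB97X-D/def2-SVP?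

A: The step now stands at a barrier that comes to 42.0 kcal/mol in electronic energy above the reactant at its lowest located minimum at ωB97X-D/def2-SVP//B3LYP-D3(BJ)/def2-SVP in the gas phase. The two ends are separated by a 6.4 kcal/mol reaction energy in electronic energy between the reactant and the product, each at its lowest located minimum at ωB97X-D/def2-SVP//B3LYP-D3(BJ)/def2-SVP in the gas phase. Going from B3LYP-D3(BJ)/def2-SVP to ωB97X-D/def2-SVP//B3LYP-D3(BJ)/def2-SVP, in electronic energy in the gas phase, moves the barrier, counted from the reactant at its lowest located minimum, by 0.6 kcal/mol: the two values count as about the same.

B: What are the values with that functional kept and the basis set changed, at ωB97X-D/def2-TZVP?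

A: Here the saddle point has a barrier that comes to 43.3 kcal/mol in electronic energy above the reactant at its lowest located minimum at ωB97X-D/def2-TZVP//B3LYP-D3(BJ)/def2-SVP in the gas phase. The ends of the step show a 5.4 kcal/mol reaction energy in electronic energy between the reactant and the product, each at its lowest located minimum at ωB97X-D/def2-TZVP//B3LYP-D3(BJ)/def2-SVP in the gas phase. Going from B3LYP-D3(BJ)/def2-SVP to ωB97X-D/def2-TZVP//B3LYP-D3(BJ)/def2-SVP, in electronic energy in the gas phase, raises the barrier, counted from the reactant at its lowest located minimum, by 1.9 kcal/mol.

B: What does the functional that remains on that basis set, ωB97M-V/def2-TZVP, give for the same structures?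

A: The computed step has a barrier that comes to 43.1 kcal/mol in electronic energy above the reactant at its lowest located minimum at ωB97M-V/def2-TZVP//B3LYP-D3(BJ)/def2-SVP in the gas phase. Reactant and product are separated by a 4.8 kcal/mol reaction energy in electronic energy between the reactant and the product, each at its lowest located minimum at ωB97M-V/def2-TZVP//B3LYP-D3(BJ)/def2-SVP in the gas phase. Going from B3LYP-D3(BJ)/def2-SVP to ωB97M-V/def2-TZVP//B3LYP-D3(BJ)/def2-SVP, in electronic energy in the gas phase, raises the barrier, counted from the reactant at its lowest located minimum, by 1.7 kcal/mol.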